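`CO[C:5]1=[C:3](C(F)(F)F)[CH2:7][S:4](=O)(=O)[CH2:2]1>>CO[C:5]([C:3](C(F)(F)F)=[CH2:7])=[CH2:2].O=[S:4]=O`

`CO[C:5]1=[C:3](OC(C)C)[CH2:7][S:4](=O)(=O)[CH2:2]1>>CO[C:5]([C:3](OC(C)C)=[CH2:7])=[CH2:2].O=[S:4]=O`

Each of the two reactions drawn here, read from left to right, is a cheletropic loss of sulfur dioxide from a 3-sulfolene to a diene.

Same in both, the trifluoromethyl member and the isopropoxy member: the starting molecule is a five-membered ring of four carbons and one sulfur, with two oxygens on the sulfur and a carbon-carbon double bond across the ring from it. That double bond joins C3 and C5, and a methoxy group sits on C5. The ring sulfur S4 is bonded to the two ring methylene carbons, C7 and C2. Both of these bonds break, C7-S4 and C2-S4, and no bond forms between atoms that were unbonded. Within the carbon chain, C7-C3 rises to a double bond, C5-C2 rises to a double bond, and C3-C5 drops to a single bond. The one thing changed from member to member is the group on C3: a trifluoromethyl group in one, an isopropoxy group in the other. It stands on an atom whose two ring carbon-carbon bonds both change order, and next to C7, which loses its bond to sulfur. The products are sulfur dioxide, made of S4 and its two oxygens, and an open-chain diene whose methylene ends are C7 and C2.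

At 1.0 kcal/mol or less a gap counts as too close to call; the two barriers have the same kind of zero: the reactant at its lowest located minimum; the geometries come from B3LYP-D3(BJ)/def2-SVP for both levels; all barriers here are electronic energies in the gas phase.

For the trifluoromethyl member the barrier at M06-2X/def2-TZVP is 29.3 kcal/mol, for the isopropoxy member it is 30.7 kcal/mol; the gap is 1.4 kcal/mol, and the lower barrier is the trifluoromethyl member's.

At ωB97M-V/def2-TZVP one finds a barrier of 31.4 kcal/mol for the trifluoromethyl member and of 32.4 kcal/mol for the isopropoxy member, a gap of 1.0 kcal/mol: too close to call.

The barriers move by +2.1 kcal/mol for the trifluoromethyl member and by +1.7 kcal/mol for the isopropoxy member between M06-2X/def2-TZVP and ωB97M-V/def2-TZVP; the isopropoxy member's barrier less the trifluoromethyl member's makes a gap of +1.4 kcal/mol before the change and of +1.0 kcal/mol after, a move of 0.4 kcal/mol.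

Over 397 counted pairs, made of 293 reactions of this class, a single barrier moves by a median of 2.1 kcal/mol, the gap of a pair by a median of 0.2 kcal/mol, signs left aside; eight of ten gaps stay within 0.4 kcal/mol; where the gap is called at M06-2X/def2-TZVP, in 240 pairs, the order holds at ωB97M-V/def2-TZVP in 227, turns in none and is too close to call in 13; this pair is one of those counted.

Should a further pair of this class come up, carry the gap over from M06-2X/def2-TZVP to ωB97M-V/def2-TZVP unchanged and allow 0.4 kcal/mol, which covers eight cases of ten; against a gap's 0.2 kcal/mol, a barrier's own median move is 2.1 kcal/mol: twice as much or more; what is counted is what the change of level does to a pair's gap, not the error of either level.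

This pair's gap moves by 0.4 kcal/mol, within the allowance of 0.4 kcal/mol; the pair's order, called at M06-2X/def2-TZVP, comes too close to call at ωB97M-V/def2-TZVP.

How often such an estimate holds was counted on some computed cases of the class; for further cases it may hold less often.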